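`N#CC[N:3]=[N+:4]=[N-:7].CC(C)C[CH:9]=[CH2:5]`

N3-C5 and N7-C9 have to be made in `N#CC[N:3]=[N+:4]=[N-:7].CC(C)C[CH:9]=[CH2:5]>>CC(C)C[C@@H:9]1[N:7]=[N:4][N:3](CC#N)[CH2:5]1`, and no bond on either side has to be broken outright. The step drawn here, read from left to right, is a 1,3-dipolar cycloaddition of an azide to an alkene.

What are the two molecules? On the left you have the azide, a chain of three nitrogens: N3, N4 and N7. N4 carries the formal positive charge and N7 the formal negative charge. N3 is the nitrogen with a substituent, a methylene group that carries a cyano group. The partner is an alkene with a terminal double bond, C5-C9. C5 is a methylene end with two hydrogens, and C9 bears one hydrogen and an isobutyl group.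

Which atom meets which? Read the labels as drawn. N3, the nitrogen with the cyanomethyl group, meets C5, the methylene end. N7, the terminal nitrogen of the azide, meets C9, the carbon with the isobutyl group. In the same step, N3-N4 drops to a single bond and C5-C9 drops to a single bond. And the reacting atoms? At the saddle point they form a ring of five atoms: N3, N4, N7, C9 and C5.

What is new in the product? You now have a five-membered ring, closed by N3-C5 and N7-C9, with no formal charge left on any nitrogen. N3 keeps its cyanomethyl group as a ring substituent, and C9 is now a stereocentre that bears the isobutyl group.

Both barriers are electronic energies in the gas phase, counted from the separated molecules, on geometries from B3LYP-D3(BJ)/def2-SVP. This step's barrier is 11.7 kcal/mol at B3LYP-D3(BJ)/def2-SVP and 15.4 kcal/mol at B3LYP-D3(BJ)/def2-TZVP: it moves by +3.7 kcal/mol. Its class, 443 steps computed alike, has a median of +4.2 kcal/mol for that change, with eight of ten from +3.4 kcal/mol to +5.3 kcal/mol: this step lies inside that span. The barrier at B3LYP-D3(BJ)/def2-SVP with the class's median added came within 1.1 kcal/mol of the barrier at B3LYP-D3(BJ)/def2-TZVP in eight of ten or more of these steps: allow for as much on a next step of the class. For this step the sum is 15.9 kcal/mol and the barrier at B3LYP-D3(BJ)/def2-TZVP 15.4 kcal/mol: 0.5 kcal/mol apart, within the allowance.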